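What does this step make of the allyl aryl ether, which bonds change, and how high is its barrier?

As drawn, the reaction `CC[c:2]1cc[c:6]([O:11][CH2:7][CH:4]=[CH2:10])[cH:8][cH:3]1>>CC[C:2]1=[CH:3][C@@H:8]([CH2:10][CH:4]=[CH2:7])[C:6](=[O:11])C=C1` starts from a benzene ring with two groups para to each other: C2 bears the ethyl group, and C6 bears the ether oxygen O11. O11 carries the allyl chain through its methylene carbon C7, and the chain continues to C4 and ends at the terminal methylene carbon C10, with a double bond between C4 and C10. Next to C6 stands C8, a ring carbon with a hydrogen and no substituent, and C3 is the ring carbon that links C8 to C2.

Now compare the two ends of the arrow. In the product the chain stands on C8 and is attached through C10, the carbon that was its terminal one. O11 is attached to C6 alone, as the oxygen of a ketone. The chain has therefore changed ends: C10 is its methylene carbon on the ring, and C7 is now the terminal carbon of a double bond to C4. One carbon-carbon bond forms and one carbon-oxygen bond breaks.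

The six-membered carbon ring stays, but the benzene ring is gone: the product is a cyclohexadienone. In it, C8 is a saturated carbon bearing a hydrogen and the chain, and C2 keeps the ethyl group and takes part in a double bond to C3.

At the transition state, O11, C7, C4, C10, C8 and C6 form a ring of six atoms with the shape of a boat, and C8-C3 and C3-C2 lie outside it.

Each number in a solvent rests on single points at the gas-phase geometries, in electronic energy at B3LYP-D3(BJ)/def2-SVP, and is set against the gas phase; the barrier is counted from the minimum at the reactant end of the path; up to 0.5 kcal/mol counts as about the same. For this rearrangement the calculation gives a barrier of 37.3 kcal/mol in the gas phase. The conductor-like model lowers the barrier by 2.1 kcal/mol in acetonitrile and lowers it by 1.1 kcal/mol in toluene. SMD lowers the barrier by 1.4 kcal/mol in acetonitrile and lowers it by 0.7 kcal/mol in toluene. For acetonitrile SMD leaves the barrier 0.7 kcal/mol above the conductor-like model's, the larger of the two gaps between the models. The charges are IAO charges. The labelled atoms are the ether oxygen O11, the allyl carbons C7, C4 and C10, and the ring carbons C6, C8, C3 and C2, and at them C8-C10 forms, O11-C7 breaks, C6-O11, C7-C4 and C3-C2 each rise to a double bond, and C8-C6, C4-C10 and C8-C3 each drop to a single bond. Signs aside, the labelled atoms bear 0.23 e more charge at the transition state than at the reactant end of the path. In every 100 steps computed alike whose labelled atoms bear over 0.10 e more charge, signs aside, at the transition state, acetonitrile in the conductor-like model lowers the barrier in 64, raises it in 16 and leaves it about the same in 20: this step belongs to the 64 with the lower barrier; in SMD acetonitrile lowers this step's barrier.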